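`CC(C)[S@:5]([S:3][CH3:7])=[O:1]>>[CH2:7]=[S:3].CC(C)[S:5][OH:1]`

`Brc1ccc([S@:5]([S:3][CH3:7])=[O:1])cc1>>[CH2:7]=[S:3].Brc1ccc([S:5][OH:1])cc1`

Each of the two reactions drawn here, read from left to right, is a syn elimination of a thiosulfinate over five centres, giving a thiocarbonyl compound and a sulfenic acid.

The single change between the two structures is the group on S5: an isopropyl group in the isopropyl member, a 4-bromophenyl group in the 4-bromophenyl member. Everything else in the two reactants is alike. Each is a chain of methyl carbon C7, sulfur S3 and sulfur S5, with O1 doubly bonded to S5, and H7 is one of the three hydrogens on C7. In both reactions H7-O1 forms, H7-C7 breaks and S3-S5 breaks. C7-S3 rises to a double bond. S5-O1 is drawn double in the reactant and single in the product. The changed group stands directly on S5, an atom that loses its bond to S3, and it stays on S5 in the product. In the isopropyl member, S5 is bonded to the central carbon of the isopropyl group. In the 4-bromophenyl member, S5 is bonded to a ring carbon, and the bromine sits on the ring carbon opposite that one. Both members give thioformaldehyde, made of C7, S3 and the two hydrogens left on C7. The second product is a sulfenic acid, with the former H7 on O1 and O1 on S5, and it carries the member's group on S5.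

For either member a barrier is the height above the reactant at its lowest located minimum; gaps of 1.0 kcal/mol or less are left uncalled; the energies at both levels rest on the geometries optimised at B3LYP-D3(BJ)/def2-SVP; all barriers here are electronic energies in the gas phase.

At B3LYP-D3(BJ)/def2-SVP one finds a barrier of 17.9 kcal/mol for the isopropyl member and of 18.3 kcal/mol for the 4-bromophenyl member, a gap of 0.4 kcal/mol: too close to call.

The barriers at ωB97M-V/def2-TZVP are 28.2 kcal/mol for the isopropyl member and 29.9 kcal/mol for the 4-bromophenyl member; the gap is 1.7 kcal/mol, and the lower barrier is the isopropyl member's.

With the change of level the isopropyl member's barrier moves by +10.3 kcal/mol and the 4-bromophenyl member's by +11.6 kcal/mol; the 4-bromophenyl member's barrier less the isopropyl member's makes a gap of +0.4 kcal/mol before the change and of +1.7 kcal/mol after, a move of 1.3 kcal/mol.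

Taking the counted pairs of the class together, 87 pairs of 71 reactions, the same change of level moves a barrier by 11.2 kcal/mol in the median and a pair's gap by 0.7 kcal/mol, sizes without sign; eight of ten gaps move by 1.3 kcal/mol or less; 39 of the pairs have a gap that is called at B3LYP-D3(BJ)/def2-SVP: at ωB97M-V/def2-TZVP the order is kept in 30 of these, turned round in 1 and too close to call in 8; this pair is one of those counted.

Turning to a further pair of the class, the gap at ωB97M-V/def2-TZVP is estimated as the gap at B3LYP-D3(BJ)/def2-SVP, plus or minus 1.3 kcal/mol in eight cases of ten; the barriers themselves move at least twice as far: 11.2 kcal/mol in the median against 0.7 kcal/mol; none of these numbers says how accurate either level is.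

This pair's own move of the gap, 1.3 kcal/mol, lies within the 1.3 kcal/mol that covers eight cases of ten; too close to call at B3LYP-D3(BJ)/def2-SVP, the pair's order is called at ωB97M-V/def2-TZVP: the isopropyl member has the lower barrier.

How often such an estimate holds was counted on some computed cases of the class; for further cases it may hold less often.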